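Which bonds have to be made and broken in `COC(=O)[C:9]#[N+:4][S-:5].COC(=O)[C:3](SC)=[CH2:6]>>COC(=O)[C:9]1=[N:4][S:5][CH2:6][C@:3]1(SC)C(=O)OC`? Two bonds form, C9-C3 and S5-C6. No bond breaks outright: C9-N4 is drawn triple on the left and double on the right, and C3-C6 drops to a single bond.

As drawn, from left to right, this step is a 1,3-dipolar cycloaddition of a nitrile sulfide to an alkene.

What does the nitrile sulfide `COC(=O)[C:9]#[N+:4][S-:5]` bring to the reacting atoms? It is an open chain of three atoms, C9, N4 and S5. C9 is joined to N4 by the triple bond, and N4 is joined to S5 by a single bond. The structure as drawn has a formal positive charge on N4 and a formal negative charge on S5. C9 carries a methyl ester group. N4 and S5 carry no further group, so the ester is the one substituent of this partner.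

What does the alkene `[CH2:6]=[C:3](SC)C(=O)OC` bring? Its double bond joins C3 and C6. C6 is a methylene end, with two hydrogens and no other group. C3 carries two groups, a methylthio group and a methyl ester group, so both substituents of the alkene stand on the same carbon.

Which end meets which? C9 forms its new bond to C3, and S5 forms its new bond to C6. The carbon with the ester of the first partner is thus joined to the carbon with the ester and the methylthio group of the second, and the sulfur end is joined to the methylene end.

What stands at the end of the step? The product `COC(=O)[C:9]1=[N:4][S:5][CH2:6][C@:3]1(SC)C(=O)OC` has a ring of five atoms: C9, N4, S5, C6 and C3. N4 stays bonded to S5, and the drawn formal charges are gone. C9 keeps its ester group and is doubly bonded to N4 within the ring. C6 is now a ring methylene between S5 and C3. C3 has no hydrogen: it is bonded to C9, to C6, to the sulfur of the methylthio group and to the carbon of its ester group, and it is drawn with a defined configuration. The two ester groups stand on neighbouring ring atoms.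

Counted from the complex of the two partners, the energies are electronic, at B3LYP-D3(BJ)/def2-SVP in the gas phase; how far a bond has come is measured by the share made of its change in Wiberg bond order from end to end of the path. The barrier comes to 14.9 kcal/mol, the reaction energy to -32.4 kcal/mol. The saddle point in numbers: C9-C3 2.29 Å (bond order 0.26) and S5-C6 2.51 Å (bond order 0.38).

The 410 steps of its class, computed alike, have a median of 27% for how far the two forming bonds have come at the saddle point, and eight of ten lie between 22% and 32%; here it is 33% on the mean: this step lies at the upper edge of that span, within a point of its end. Cut in two at their median reaction energy, -33.6 kcal/mol, these steps part so: the more downhill half has its saddle points at a median of 26%, the other half at 29%: in this class the bonds have come less far at the saddle points of the more downhill steps; this step is of the less downhill half. Three classes computed alike, in the order of their median reaction energies, each with that median and with the median of how far the bonds have come at its saddle points: this step's class, 410 steps: -33.6 kcal/mol, 27%; a hetero-Diels-Alder reaction of a heterodiene with an alkene, 165 steps: -29.0 kcal/mol, 35%; a Diels-Alder reaction of an azine with an alkene, 210 steps: -7.0 kcal/mol, 42%. Within 5 points of the median of this step's class: there lie eight of ten or more of its steps, and so much a next step of the class has to allow for; less far the more downhill that next step is. With the geometries unchanged, a better level, ωB97M-V/def2-TZVP, gives this step a reaction energy of -44.2 kcal/mol. At ωB97M-V/def2-TZVP the median reaction energy for this step's class would be about -44 kcal/mol in place of -33.6 kcal/mol. At ωB97M-V/def2-TZVP the median reaction energy for the Diels-Alder reaction of an azine with an alkene would be about -13 kcal/mol in place of -7.0 kcal/mol.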